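`C[N:7](/[C:4](O)=[NH+:2]\[NH-:5])[CH2:8]C`

Two bonds carry this rearrangement: C8-N5 forms and C8-N7 breaks. The reactant is `C[N:7](/[C:4](O)=[NH+:2]\[NH-:5])[CH2:8]C`, the product `C/[N:7]=[C:4](\O)[NH:2][NH:5][CH2:8]C`. Read from the drawn structures, C8 is the methylene carbon of an ethyl group, and it begins on the amine nitrogen N7, which also bears a methyl group and is attached to C4. C4 carries a hydroxyl group and is drawn with a double bond to N2, a nitrogen with a formal positive charge. N2 is bonded in turn to N5, a terminal nitrogen with a formal negative charge. In the product the ethyl group stands on N5, both formal charges are gone, and the double bond at C4 is drawn toward N7.

The drawings thus show two further changes. C4-N7 rises to a double bond. N2-C4 drops to a single bond. The atoms N7, C4, N2 and N5 make up a chain, and C8 passes from one end of that chain to the other, so the reacting atoms at the transition state form a ring of five atoms.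

What the drawings leave open can be put as three questions. Where on the path does the transition state lie? How do the lengths and bond orders of the two bonds at C8 stand at points along the way? How high is the barrier?

Some conventions come before any value. For the description of bonding, bond orders are Wiberg bond orders in the IAO basis and charges are IAO charges. For the energies, the level is B3LYP-D3(BJ)/def2-SVP in the gas phase and the energies are given in electronic energy, unless something else is named; a barrier is counted from the minimum at the reactant end of the path.

The path is followed from the reactant end, and the thing to watch is C8 between its two nitrogen atoms. On the ascending side, at 26% of the stretch of the path in which the bonds change the electronic energy at B3LYP-D3(BJ)/def2-SVP in the gas phase is 36.1 kcal/mol above the minimum at the reactant end of the path, with C8-N5 at 2.57 Å (bond order 0.24), C8-N7 at 1.98 Å (0.61).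

The next matter is the location of the saddle point. In the calculation, the transition state lies at 40% of the stretch of the path in which the bonds change. As a classification, judged by how far the bond changes have come, the transition state is central. On the number of stages, the path has a single stage.

How does each of the two bonds at C8 progress along the path? For the bond to the departing nitrogen, C8-N7 reaches half of its change at 35% of the stretch of the path in which the bonds change. For the bond to the receiving nitrogen, C8-N5 reaches half of its change at 48% of that stretch. These two values are all that the calculation offers on this point, and this discussion takes them no further.

The height of the saddle point is the remaining energetic question. The optimised path has a 39.5 kcal/mol barrier in electronic energy above the minimum at the reactant end of the path at B3LYP-D3(BJ)/def2-SVP in the gas phase. A single-point treatment on the same geometries yields a 41.1 kcal/mol barrier in electronic energy above the minimum at the reactant end of the path at ωB97M-V/def2-TZVP//B3LYP-D3(BJ)/def2-SVP in the gas phase.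

What remains is the product end, where the ethyl group stands close to its new nitrogen: at 97% of the stretch of the path in which the bonds change the electronic energy at B3LYP-D3(BJ)/def2-SVP in the gas phase is 7.3 kcal/mol below the minimum at the reactant end of the path, with C8-N5 at 1.70 Å (bond order 0.91), C8-N7 at 2.54 Å (0.03).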